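`C[C:5]1(O)[C:4](=[CH2:8])C=N[CH:3]1[NH2:1]`

Amino, hydroxyl, methyl and methylene groups sit on the ring carbons C3, C5 and C4 in `C[C:5]1(O)[C:4](=[CH2:8])C=N[CH:3]1[NH2:1]>>[H]\[N:1]=[CH:3]/N=C\[C:4]([CH3:8])=[C:5](/C)O`. The bonds that change in this step: a carbon-hydrogen bond forms, a carbon-carbon bond breaks, a hydrogen-nitrogen bond breaks, a carbon-carbon single bond becomes a double bond, a carbon-nitrogen single bond becomes a double bond and a carbon-carbon double bond becomes a single bond; the members of its class, steps that start from one molecule, drawn from two public data sets and recomputed here, share this pattern. The class takes in which changing bonds share an atom and leaves out all else in a structure; in size the members go up to 10 non-hydrogen atoms. The reactant is a five-membered ring made up of C3, C5, C4, a ring carbon bearing one hydrogen, and a ring nitrogen, and a carbon-nitrogen double bond joins these two unnamed atoms. C3 bears one hydrogen and the amino group of N1, and it is bonded to the ring nitrogen and to C5. C5 bears the methyl and hydroxyl groups, while C4 carries the exocyclic methylene carbon C8 by a double bond. H1 is one of the two hydrogens on N1. In the step, H1 passes from N1 to C8: N1-H1 breaks and C8-H1 forms. C5-C3 breaks, which opens the ring. C3-N1 rises to a double bond, C5-C4 rises to a double bond, and C8-C4 drops to a single bond. At the saddle point the reacting atoms H1, N1, C3, C5, C4 and C8 form a ring of six atoms. The product is an open chain with a terminal imine at N1, which bears one hydrogen, and an enol at C5, with C8 as a new methyl group on C4. Electronic energies in the gas phase, barriers from the minimum at the reactant end of the path; both levels on geometries from B3LYP-D3(BJ)/def2-SVP. From M06-2X/def2-TZVP to ωB97M-V/def2-TZVP this step's barrier goes from 67.9 kcal/mol to 69.7 kcal/mol: by +1.8 kcal/mol. In its class, 62 steps computed alike, the same change comes to +1.4 kcal/mol in the median and to between -0.2 kcal/mol and +2.1 kcal/mol in eight of ten: this step lies inside that span. The class moves by +1.4 kcal/mol in the median, by less than its allowance; on a single step the median may help or not; the barrier at ωB97M-V/def2-TZVP of a next step computed alike is estimated by its barrier at M06-2X/def2-TZVP with the class's median added, give or take 1.6 kcal/mol: eight of ten or more of the counted steps lay inside. Taken as it is, this step's barrier at M06-2X/def2-TZVP misses the one at ωB97M-V/def2-TZVP by 1.8 kcal/mol; with the median added the sum reads 69.3 kcal/mol and misses by 0.4 kcal/mol: within the allowance. This step belongs to the 62 steps counted.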